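Let us take this case the way a forecaster met it. What could it see? It had the two structures, the list of bonds that change, the level of theory and the medium, and it saw no number from the calculation. The reaction as drawn, with the reacting atoms labelled, is `C[C:6]1([N:3]=[C:5]=N)[NH:1][N:4]1[CH3:9]>>[H]\N=[C:5](/[N:3]=[C:6](C)\[N:4]=[N:1]\[H])[CH3:9]`.

Read the left side with me. You have a three-membered ring of C6, N1 and N4. C6 bears a methyl group and N3, and N3 opens a chain of cumulated double bonds through C5. N4 bears the methyl carbon C9, and N1 bears a hydrogen. Now look at the right side. The ring is gone, C9 sits on C5, and an open chain runs from C5 through N3, C6 and N4 to N1. So C9-N4 breaks, C6-N1 breaks and C9-C5 forms. N4-N1 rises to a double bond, C6-N3 rises to a double bond, and C5-N3 drops to a single bond. At the transition state the reacting atoms form a ring of six atoms.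

How would the forecaster get from these structures to a barrier? It reasoned that the methyl transfer would be the costly part. It pictured the methyl group passing through an arrangement with weak ties to both N4 and C5. It argued that such a shift would carry a penalty because the migrating carbon would have no lone pair or pi system to bridge with. Ring opening should help by building electron density on N4, and that density should push the methyl group off. C5 was thought to be electrophilic enough to accept it. The forecaster judged the lining up of C9 with C5 during ring opening to be awkward, and it reasoned that this geometry would fix the height of the barrier.

And the transition state? The forecaster expected C6-N1 to be stretched but still uncleaved, and it thought the ring opening would advance readily. The new bond C9-C5 should be long and only partly formed, with the methyl group in flight. The forecaster reasoned that bond breaking would run ahead of bond making in a strongly exothermic step, and it concluded that the transition state would sit in the middle of the path.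

Now you can turn to the calculation. For the energies, the level is ωB97M-V/def2-TZVP//B3LYP-D3(BJ)/def2-SVP in the gas phase and the energies are given in electronic energy, unless something else is named; a barrier is counted from the minimum at the reactant end of the path. How high is the climb? On the geometries optimised at B3LYP-D3(BJ)/def2-SVP, the saddle point's and those of the minima on both sides, the barrier in electronic energy above the minimum at the reactant end of the path in the gas phase comes to 90.4 kcal/mol at B3LYP-D3(BJ)/def2-SVP, 97.3 kcal/mol at M06-2X/def2-TZVP and 95.1 kcal/mol at ωB97M-V/def2-TZVP. The blind forecast of 48.0 kcal/mol for the barrier in electronic energy above the minimum at the reactant end of the path at ωB97M-V/def2-TZVP//B3LYP-D3(BJ)/def2-SVP in the gas phase was 47.1 kcal/mol too low.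

What does the top of that climb look like? The calculation locates a saddle point with a single imaginary frequency of 784i cm-1. Of the stretching of the three forming and breaking bonds in the imaginary mode, C9-C5 makes up 69%. Of the stretching of the three forming and breaking bonds in the imaginary mode, C6-N1 makes up 7%.

Take the new bond. For it the optimised structures have a C9-C5 distance of 1.51 Å at the product end of the path and a C9-C5 distance of 1.93 Å at the transition state. The forecast of 2.15 Å for C9-C5 was 0.22 Å too long.

Go on to the ring bond. Here you find a C6-N1 distance of 1.45 Å at the reactant end of the path and a C6-N1 distance of 1.52 Å at the transition state. For this ring bond, the forecast of 2.05 Å for C6-N1 was 0.53 Å too long.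

The third bond is the one the methyl group leaves. It has a C9-N4 distance of 1.46 Å at the reactant end of the path and a C9-N4 distance of 2.07 Å at the transition state. C9-N4 at the transition state, 2.07 Å, is longer than C6-N1, 1.52 Å.

How far has each bond come? Bond orders are Wiberg bond orders in the IAO basis and charges are IAO charges, at B3LYP-D3(BJ)/def2-SVP. The optimised structure has a C9-C5 bond order of 0.50 at the transition state, a C9-N4 bond order of 0.44 and a C6-N1 bond order of 0.79. The three bonds that change order show an N4-N1 bond order of 1.31, a C6-N3 bond order of 1.18 and a C5-N3 bond order of 1.50. As progress, C9-C5 has covered 50% of the way to its product bond order. Likewise, C9-N4 has covered 56% of the way to its product bond order. For the ring bond, C6-N1 has covered 18% of the way to its product bond order. Over all three, the three forming and breaking bonds have made 41% of their change in bond order on average. The guess that bond breaking would run ahead of bond making does not hold for C6-N1, which lags well behind C9-C5, though C9-N4 is slightly ahead.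

What about the charge on the carbon in transit? C9 carries -0.28 e on C9 at the reactant end of the path and -0.43 e on C9 at the transition state.

What of the timing? Along the path the bonds change in one stage, and along the path C9-C5 changes before C6-N1. You can also read the timing as one number, a synchronicity of 0.72 at the transition state.

Where on the path does the saddle point lie? The blind forecast that the transition state would be central holds: the saddle point is central.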